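Bonds to make and break, read off `C/[C:7](=[CH:8]/[C:6](C(F)(F)F)=[O:9])[O:3][C:2](=O)C1OCCO1>>C[C:7](/[CH:8]=[C:6](/C(F)(F)F)[O:9][C:2](=O)C1OCCO1)=[O:3]`: O9-C2 and O3-C2. As drawn, from left to right, this step is a 1,5-shift of an acyl group between the two oxygens of an enol ester of a 1,3-dicarbonyl compound.

Start with the reactant. C2 is the carbonyl carbon of the ester: it carries its own doubly bound oxygen, a single bond to O3, and a carbon of a dioxolane, a five-membered ring of three carbons and two oxygens. That ring carbon stands between the two ring oxygens and bears one hydrogen. O3 links C2 to C7. C7 also bears a methyl group and stands in a double bond to C8, which carries one hydrogen. As drawn, O3 and C6 lie on the same side of that double bond, with the methyl group across from C6. C6 is joined to C8 by a single bond, carries a trifluoromethyl group and is doubly bound to O9. The atoms O3, C7, C8, C6 and O9 thus make an open chain, with C2 attached at the O3 end alone.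

In this step O3-C2 breaks and O9-C2 forms. In the same step C7-O3 rises to a double bond, C8-C7 drops to a single bond, C6-C8 rises to a double bond and O9-C6 drops to a single bond. C2 keeps its doubly bound oxygen and its ring carbon. What is new in the product is a methyl ketone at C7 and the ester oxygen O9 on C6, which still bears the trifluoromethyl group; as drawn, O9 and C7 lie on the same side of the new double bond.

Counted from the reactant at its lowest located minimum: electronic energies, gas phase, geometries from B3LYP-D3(BJ)/def2-SVP throughout. From M06-2X/def2-TZVP to ωB97M-V/def2-TZVP this step's barrier goes from 17.5 kcal/mol to 14.9 kcal/mol: by -2.6 kcal/mol. In its class, 160 steps computed alike, the same change comes to -2.1 kcal/mol in the median and to between -2.6 kcal/mol and -1.7 kcal/mol in eight of ten: this step lies at the lower edge of that span. For a next step of this class computed alike: add the class's median to the barrier at M06-2X/def2-TZVP and allow for 0.5 kcal/mol: so near the sum came to the barrier at ωB97M-V/def2-TZVP in eight of ten or more of these steps. Tried on this step: 15.4 kcal/mol expected, 14.9 kcal/mol found at ωB97M-V/def2-TZVP: off by 0.5 kcal/mol, inside the allowance.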